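The reactant is a mixed acetal: one carbon bearing a hydrogen carries a phenoxy group, a vinyloxy group and a terminal ethynyl group. The product is a cyclohexadienone whose saturated ring carbon, next to the carbonyl group, holds an allenyl vinyl ether chain. The labelled reaction is `C=CO[C@H:3]([C:8]#[CH:7])[O:13][c:1]1[cH:12][cH:5][cH:10][cH:4][cH:6]1>>C=CO[CH:3]=[C:8]=[CH:7][C@H:12]1[C:1](=[O:13])[CH:6]=[CH:4][CH:10]=[CH:5]1`. One bond forms, C12-C7, and one bond breaks, O13-C3.

In e, and in the order reactant end of the path, transition state, product end, the labelled atoms bear these IAO charges, at B3LYP-D3(BJ)/def2-SVP: C12 -0.16, -0.16, -0.16; C1 0.19, 0.28, 0.36; O13 -0.36, -0.48, -0.42; C3 0.26, 0.17, 0.03; C8 -0.04, -0.08, -0.03; C7 -0.19, -0.13, -0.14; C5 -0.13, -0.14, -0.10; C10 -0.14, -0.15, -0.15; C4 -0.13, -0.13, -0.10; C6 -0.16, -0.18, -0.19. O13 is the phenoxy oxygen of the reactant, placed between the benzene ring and the acetal carbon, and it is the carbonyl oxygen of the product; the largest shift toward negative charge among the labelled atoms on the way to the transition state is O13's: 0.12 e. Taken together, the labelled atoms bear more charge, whatever its sign, at the transition state than at either end of the path.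

Once more in the order reactant end of the path, transition state, product end, the bonds that change, besides C4-C6, which goes from aromatic to double, have these Wiberg orders (IAO basis, at B3LYP-D3(BJ)/def2-SVP): C12-C7 0.00, 0.36, 0.95; O13-C3 0.94, 0.27, 0.00; C1-O13 0.98, 1.42, 1.79; C3-C8 1.02, 1.38, 1.87; C12-C1 1.39, 1.18, 0.95; C8-C7 2.89, 2.40, 1.94; C12-C5 1.44, 1.26, 1.02; C1-C6 1.39, 1.20, 1.09; C5-C10 1.43, 1.58, 1.81; C10-C4 1.43, 1.28, 1.13. O13-C3 links the phenoxy oxygen to the acetal carbon, whereas C12-C7 joins the ring carbon ortho to that oxygen with the terminal carbon of the ethynyl group; at the transition state O13-C3, which breaks, has gone through 72% of its change in bond order, the most among the bonds that form or break, and C12-C7, which forms, through 38%, the least. A synchronicity of 1 would mean that the bonds that form or break (C12-C7 and O13-C3) have all gone through the same share of their change in bond order at the transition state; it is 0.69, and the bonds that only change their order are not counted in it. Two of the changing bonds end at O13, one to the acetal carbon C3 and one to the ring carbon C1. Added up over the changing bonds that end at one atom, the Wiberg orders at the reactant end of the path, at the transition state and at the product end come to: O13 (O13-C3 and C1-O13): 1.92, 1.69, 1.79, lowest at the transition state. For this passage from the aryl acetal to the allenyl cyclohexadienone, through a transition state in which six of the labelled atoms form a ring, the calculation gives a barrier of 41.5 kcal/mol in electronic energy above the reactant at its lowest located minimum at ωB97M-V/def2-TZVP//B3LYP-D3(BJ)/def2-SVP in the gas phase.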